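Start at the reactant end of the path, with every bond still as drawn. Two molecules are in play. The first is `Fc1ccccc1[C:6]#[N+:2][S-:7]`, a nitrile sulfide on a fluorinated benzene ring. The second is `Cl[C:5]#[CH:3]`, an alkyne with chlorine at one end and hydrogen at the other. Read the first from the ring outward: C6 hangs on the ring and is triple-bonded to N2, N2 carries a formal plus charge, and S7 at the end of the chain carries a formal minus charge. In the alkyne, C5 holds the chlorine and C3 holds the hydrogen. The bonds C6-N2 and C5-C3 are both drawn as triple at this end. The step as drawn is `Fc1ccccc1[C:6]#[N+:2][S-:7].Cl[C:5]#[CH:3]>>Fc1ccccc1-[c:6]1[n:2][s:7][cH:3][c:5]1Cl`. The step drawn here, read from left to right, is a 1,3-dipolar cycloaddition of a nitrile sulfide to an alkyne.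

Pair up the ends of the two molecules as drawn: C6 goes to C5, and S7 goes to C3. Two bonds form, C6-C5 and S7-C3. C6, N2 and S7 stand in an open chain, and C5 and C3 are already joined to each other, so closing the two gaps between the chain ends and the alkyne makes a loop. The chlorine stays on C5, the hydrogen stays on C3, and the fluorinated ring stays on C6. The drawn product, `Fc1ccccc1-c1nscc1Cl`, carries a five-membered ring holding nitrogen, sulfur and three carbons.

For anyone thinking of running this, the practical matters are the height of the climb and where on the way the top lies. For the energies, what follows is electronic energy at B3LYP-D3(BJ)/def2-SVP in the gas phase wherever nothing else is named, with each barrier counted from the complex of the two partners. For the bonds, the charges are IAO charges and the bond orders are of Wiberg's kind, in the IAO basis. The path has a single stage.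

How high is the climb? The calculation gives a 15.1 kcal/mol barrier in electronic energy above the complex of the two partners at B3LYP-D3(BJ)/def2-SVP in the gas phase. Beside it stands a 17.2 kcal/mol barrier in electronic energy above the complex of the two partners at ωB97M-V/def2-TZVP//B3LYP-D3(BJ)/def2-SVP in the gas phase.

Where does the transition state lie? The transition state comes at 22% of the stretch of the path in which the bonds change. Judged by how far the bond changes have come at the transition state, 19% on average (under 40% early, over 60% late), the transition state is early; the per cent of the stretch says where it lies on the way, which is another measure.

The atoms to watch now are C6 and C5 on one side, S7 and C3 on the other. In the calculation, 26% into the stretch of the path in which the bonds change, the electronic energy at B3LYP-D3(BJ)/def2-SVP in the gas phase stands at 14.9 kcal/mol above the complex of the two partners; C6-C5 is 2.30 Å long (bond order 0.25), S7-C3 is 2.65 Å long (0.29).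

Stay with C6-C5 and S7-C3. On the computed path, 73% into that stretch the energy stands at -36.2 kcal/mol; C6-C5 is 1.58 Å long (bond order 1.02), S7-C3 is 2.23 Å long (0.91). At 73% of that stretch the path is not yet at its end: the energy there lies 40.1 kcal/mol above the minimum at the product end of the path. The step has a reaction energy of -76.3 kcal/mol in electronic energy between the minima at the two ends of the path at B3LYP-D3(BJ)/def2-SVP in the gas phase. On the same geometries the more reliable ωB97M-V/def2-TZVP gives this step a reaction energy of -85.8 kcal/mol.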